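Look at what sits on the reacting atoms in `FC(F)(F)c1ccc([N:2]=[N+:6]=[N-:7])cc1.O=C(C(F)(F)F)[CH:1]=[CH2:5]>>O=C(C(F)(F)F)[C@H:1]1[N:7]=[N:6][N:2](c2ccc(C(F)(F)F)cc2)[CH2:5]1`. On one side stands the aryl azide `[N-:7]=[N+:6]=[N:2]c1ccc(C(F)(F)F)cc1`: its N2 carries a benzene ring, and that ring has a trifluoromethyl group para to N2. N6 is the middle nitrogen of the azide, with a formal plus charge, and N7 is the outer nitrogen, with a formal minus charge. The other partner is the alkene `[CH2:5]=[CH:1]C(=O)C(F)(F)F`, a trifluoromethyl ketone with a vinyl group on its carbonyl carbon: C1 carries that carbonyl carbon and one hydrogen, and C5 is a methylene end. The step drawn here, read from left to right, is a 1,3-dipolar cycloaddition of an azide to an alkene.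

The product `O=C([C@@H:1]1[CH2:5][N:2](c2ccc(C(F)(F)F)cc2)[N:6]=[N:7]1)C(F)(F)F` is a five-membered ring of three nitrogens and two carbons, running N2, N6, N7, C1, C5 and back to N2. Two bonds form: N2-C5 joins the aryl-bearing nitrogen to the methylene end, and N7-C1 joins the outer nitrogen to the carbon bearing the ketone. No atom leaves its partner, and no bond is lost outright. C5-C1 drops to a single bond, and N2-N6 drops to a single bond. N7-N6 is the one double bond of the ring. The formal charges on N6 and N7 are gone, and the product as drawn carries none. C1 is now a stereocentre with four different groups on it: a hydrogen, the trifluoroacetyl group, N7 and C5. The drawing gives it one configuration.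

Only the level of the energy changes: the geometries are those of B3LYP-D3(BJ)/def2-SVP; a reaction energy is the difference between the separate, relaxed molecules of the two sides; all energies are electronic energies in the gas phase. The reaction energy of this step is -25.1 kcal/mol at B3LYP-D3(BJ)/def2-SVP, -17.9 kcal/mol at B3LYP-D3(BJ)/def2-TZVP, a shift of +7.2 kcal/mol. Among the 636 steps counted for this class, the median shift is +6.8 kcal/mol, with eight of ten between +6.1 kcal/mol and +8.1 kcal/mol; among those counted, this step lies inside that span. Given a further step of the class, add 6.8 kcal/mol to its reaction energy at B3LYP-D3(BJ)/def2-SVP to estimate the one at B3LYP-D3(BJ)/def2-TZVP, allowing 1.3 kcal/mol, as far as that span reaches from the median; what the margin covers is the shift's spread among the counted steps, not the error of either level. On this step: -25.1 kcal/mol plus 6.8 kcal/mol gives -18.3 kcal/mol; at B3LYP-D3(BJ)/def2-TZVP the calculation gives -17.9 kcal/mol; 0.4 kcal/mol apart, inside the margin.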